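Start with what you can read straight off the drawing: `C[CH2:3][OH:4].CC(=O)N(C)[C@@H](C)[CH:8]=[O:7]>>C[CH:3]=[O:4].CC(=O)N(C)[C@@H](C)[CH2:8][OH:7]`. Look at the left-hand molecule. C3 carries a methyl group, the oxygen O4 and the hydrogen H3, and O4 carries the hydrogen H4. Now look at its partner. C8 is a carbonyl carbon, double-bonded to O7. Right next to C8 stands a stereocentre that bears a methyl group and an amide nitrogen, and that nitrogen in turn holds a methyl group and an acetyl group.

What has to change between the two sides? Compare the hydrogens, and you see that H3 leaves C3 for C8, while H4 leaves O4 for O7. So two bonds form, H3-C8 and H4-O7, and two break, H3-C3 and O4-H4. In the drawing, C3-O4 rises to a double bond. C8-O7 drops to a single bond. As drawn, from left to right, this step is an uncatalysed transfer of two hydrogens from an alcohol to a carbonyl group.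

Where does the calculation stand on this? The saddle point and the minima on both sides were optimised at B3LYP-D3(BJ)/def2-SVP, and every other level you will meet today is a single point on those geometries. That leaves two open questions for you. How high is the barrier, and how far does its number differ from one level to the next?

Now we need energies. Unless the sentence names something else, read every energy as electronic energy at B3LYP-D3(BJ)/def2-SVP in the gas phase and every barrier as measured from the separated molecules. At the geometry's own level, the calculation finds a barrier of 15.8 kcal/mol at B3LYP-D3(BJ)/def2-SVP in the gas phase, in electronic energy, above the separated molecules. The step comes with a -4.7 kcal/mol reaction energy at B3LYP-D3(BJ)/def2-SVP in the gas phase, in electronic energy, between the separate, relaxed molecules of the two sides.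

What happens if you keep the functional and change only the basis set? The step then has a barrier of 21.8 kcal/mol at B3LYP-D3(BJ)/def2-TZVP//B3LYP-D3(BJ)/def2-SVP in the gas phase, in electronic energy, above the separated molecules. Beside that stands a -3.2 kcal/mol reaction energy at B3LYP-D3(BJ)/def2-TZVP//B3LYP-D3(BJ)/def2-SVP in the gas phase, in electronic energy, between the separate, relaxed molecules of the two sides. In electronic energy in the gas phase, the change from B3LYP-D3(BJ)/def2-SVP to B3LYP-D3(BJ)/def2-TZVP//B3LYP-D3(BJ)/def2-SVP raises the barrier, counted from the separated molecules, by 6.0 kcal/mol.

Now keep that basis set and change the functional. Which number comes out for M06-2X/def2-TZVP? The answer is a barrier of 23.5 kcal/mol at M06-2X/def2-TZVP//B3LYP-D3(BJ)/def2-SVP in the gas phase, in electronic energy, above the separated molecules. The two sides are linked by a -3.2 kcal/mol reaction energy at M06-2X/def2-TZVP//B3LYP-D3(BJ)/def2-SVP in the gas phase, in electronic energy, between the separate, relaxed molecules of the two sides. In electronic energy in the gas phase, the change from B3LYP-D3(BJ)/def2-SVP to M06-2X/def2-TZVP//B3LYP-D3(BJ)/def2-SVP raises the barrier, counted from the separated molecules, by 7.7 kcal/mol.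

One more level remains, again on that basis set. What about ωB97X-D/def2-TZVP? Here you get a barrier of 23.9 kcal/mol at ωB97X-D/def2-TZVP//B3LYP-D3(BJ)/def2-SVP in the gas phase, in electronic energy, above the separated molecules. Alongside it comes a -3.5 kcal/mol reaction energy at ωB97X-D/def2-TZVP//B3LYP-D3(BJ)/def2-SVP in the gas phase, in electronic energy, between the separate, relaxed molecules of the two sides. In electronic energy in the gas phase, the change from B3LYP-D3(BJ)/def2-SVP to ωB97X-D/def2-TZVP//B3LYP-D3(BJ)/def2-SVP raises the barrier, counted from the separated molecules, by 8.1 kcal/mol.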